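From the structures alone the forecaster could see which atoms are joined and which bond must form; it could see no number of the calculation. The reaction as drawn is `N#Cc1ccc([C:1]([CH:5]=[CH2:6])=[N+:4]=[N-:8])cc1>>N#Cc1ccc([C:1]2=[CH:5][CH2:6][N:8]=[N:4]2)cc1`. On the left, C1 carries the vinyl group, C5 and C6, and the diazo group, N4 and N8, along with an aryl ring that bears a cyano group para to C1. C6 and N8 are the two ends of the open chain. The product is drawn as a five-membered ring that holds both nitrogens. C6-N8 is the one bond that forms, C5-C1 rises to a double bond, and C6-C5 and C1-N4 drop to single bonds. The step drawn here, read from left to right, is a 1,5-electrocyclisation of a vinyldiazo compound to a 3H-pyrazole.

What do we need to ask next? Three things: how high the climb to the ring is, how long C6-N8 is at the top of that climb, and how far the bonds have come there. The structures settle none of these, so a forecast can only argue from the groups it sees.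

The forecaster reasoned that the para cyano group would stabilise negative charge on C1, and that this would dampen the nucleophilicity of N8. It reasoned that conjugation of the aryl ring with C1 would stabilise the reactant and so raise the barrier. The forecaster assumed that the unsubstituted C6 would meet the attack with neither hindrance nor extra polarisation. It concluded that these effects on the attack of N8 would fix the height of the barrier. The forecaster reasoned that a charge-separated dipole would become a neutral ring with a new sigma bond, and that the step would release energy. The forecaster expected the transition state to be reached before the ring was complete, and it judged that transition state early. It reasoned that C6-N8 at that point would be much longer than the finished bond and much shorter than the open distance.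

Each of these claims needs a number behind it, and the energy comes first. Energies are given in electronic energy at ωB97M-V/def2-TZVP//B3LYP-D3(BJ)/def2-SVP in the gas phase, unless something else is named, and a barrier is counted from the reactant at its lowest located minimum. How high, then, is the climb? The calculation gives a barrier in electronic energy above the reactant at its lowest located minimum at ωB97M-V/def2-TZVP//B3LYP-D3(BJ)/def2-SVP in the gas phase that comes to 24.9 kcal/mol. The blind forecast of 20.0 kcal/mol for the barrier in electronic energy above the reactant at its lowest located minimum at ωB97M-V/def2-TZVP//B3LYP-D3(BJ)/def2-SVP in the gas phase lies 4.9 kcal/mol under the calculated value. What separates the two ends of the step? Here the answer is a -14.7 kcal/mol reaction energy in electronic energy between the separate, relaxed molecules of the two sides at ωB97M-V/def2-TZVP//B3LYP-D3(BJ)/def2-SVP in the gas phase.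

How many stages lie between those ends? The path runs in one stage. The next thing to check is the geometry at the top of the climb. The optimised structure has C6-N8 measuring 2.19 Å at the transition state. The forecast of 2.20 Å for C6-N8 is 0.01 Å longer than the calculated value and counts as a hit. The ring closes on C6-N8 measuring 1.47 Å at the product end of the path.

A length speaks for one bond, and the step involves several, so the question passes to bond orders. By bond order is meant the Wiberg bond order in the IAO basis, by charge the IAO charge, at B3LYP-D3(BJ)/def2-SVP. The new ring shows C6-N8 with a bond order of 0.44 at the transition state and C5-C1 with a bond order of 1.39. Beside them stand C6-C5 with a bond order of 1.46 and N4-N8 with a bond order of 2.13. C6-N8 has made 40% of its change in bond order. As to where the saddle point lies on the path, the blind forecast that the transition state would be early holds: the transition state is early.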